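Oxazol-2-yl member: `C[C:1]1=[C:3](c2ncco2)[CH2:2][O:5][S@:9](=O)[CH2:4]1>>C[C:1]([C:3](c1ncco1)=[CH2:2])=[CH2:4].O=[S:9]=[O:5]`. Methoxycarbonyl member: `COC(=O)[C:3]1=[C:1](C)[CH2:4][S@:9](=O)[O:5][CH2:2]1>>COC(=O)[C:3]([C:1](C)=[CH2:4])=[CH2:2].O=[S:9]=[O:5]`.

Taken from left to right as drawn, each of the two reactions is a retro-hetero-Diels-Alder loss of sulfur dioxide from a sultine to a diene.

Same in both: the left-hand side is one molecule, a six-membered ring running C1, C3, C2, O5, S9, C4, with C1 and C3 joined by a double bond, a methyl group on C1, and an exocyclic oxygen doubly bonded to S9. The right-hand side is two molecules: sulfur dioxide, made of S9, O5 and the exocyclic oxygen, and an open-chain diene with its carbons in the sequence C4, C1, C3, C2. Two ring bonds are gone, C4-S9 and C2-O5. C4-C1, C3-C2 and O5-S9 each rise to a double bond, and C1-C3 drops to a single bond. The one group changed is the one on C3: the oxazol-2-yl member carries an oxazole ring, attached through its carbon between nitrogen and oxygen, and the methoxycarbonyl member carries an ester group, attached through its carbonyl carbon. On both sides that group sits directly on C3, an atom whose bonds change. On the left-hand side C3 is a ring atom next to C2, which carries the C2-O5 bond; on the right-hand side C3 is an inner carbon of the diene.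

Lower means more negative or less positive, and a lower member is named only where the two differ by more than 1.0 kcal/mol; what is compared throughout is the electronic reaction energy at B3LYP-D3(BJ)/def2-SVP; the structures of reactants and products were optimised once, in the gas phase, and both media use them; one definition serves both members: right-hand side less left-hand side, taken between the separate, relaxed molecules of the two sides.

In the gas phase, 18.5 kcal/mol is computed as the reaction energy of the oxazol-2-yl member, 16.9 kcal/mol as that of the methoxycarbonyl member; the difference comes to 1.6 kcal/mol, and the lower value belongs to the methoxycarbonyl member.

In a conductor-like polarizable continuum model of toluene the oxazol-2-yl member shows a reaction energy of 18.7 kcal/mol, the methoxycarbonyl member one of 17.3 kcal/mol; the methoxycarbonyl member's reaction energy is the lower of the two, by 1.4 kcal/mol.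

On paper, the methoxycarbonyl member's reaction forwards and the oxazol-2-yl member's backwards add up to an exchange, whose energy is the methoxycarbonyl member's reaction energy less the oxazol-2-yl member's.

Between the gas phase and the conductor-like model of toluene the shifts in reaction energy are +0.2 kcal/mol for the oxazol-2-yl member, +0.4 kcal/mol for the methoxycarbonyl member; that takes the difference from -1.6 kcal/mol to -1.4 kcal/mol: a change of 0.2 kcal/mol.

For 306 counted pairs from 266 reactions of the class, 0.2 kcal/mol is the median size of a difference's change, 0.4 kcal/mol that of a reaction energy's shift; in eight pairs out of ten the change is 0.4 kcal/mol or less; ranking is possible in the gas phase for 159 pairs: in the conductor-like model of toluene the ranking comes out the same in 148, opposite in none, too close to call in 11; this pair is one of the pairs counted for the class.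

On a further pair from this class, the difference in the conductor-like model of toluene can be put equal to the one in the gas phase, a rule that is off by 0.4 kcal/mol or less eight times out of ten; the ranking is kept in 148 of 159 ranked pairs; single reaction energies are shifted at least twice as much, 0.4 kcal/mol against 0.2 kcal/mol in the median; what is measured is the change of medium, not the error of the continuum model.

In this pair the difference changes by 0.2 kcal/mol, within the rule's 0.4 kcal/mol; the ranking is the same both times: the methoxycarbonyl member lies lower in the gas phase and in the conductor-like model of toluene.

How often such an estimate holds was counted on some computed cases of the class; for further cases it may hold less often.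

The def2-SVP basis is too small for the bonds of oxidised sulfur. For steps of this kind the more reliable ωB97M-V/def2-TZVP puts the gas-phase reaction energy about 6 kcal/mol lower than B3LYP-D3(BJ)/def2-SVP does.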